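`COC[c:6]1[c:9]([O:10][CH2:8][CH:3]=[CH2:5])[cH:4]c[cH:12][cH:11]1`

Two bonds define this step: C6-C5 forms and O10-C8 breaks. In the reactant `COC[c:6]1[c:9]([O:10][CH2:8][CH:3]=[CH2:5])[cH:4]c[cH:12][cH:11]1` an allyl group hangs from O10 through C8, and its terminal carbon C5 lies three atoms away from that oxygen. C6 is the ring carbon next to C9 and already carries the methoxymethyl group. In the product `COC[C@:6]1([CH2:5][CH:3]=[CH2:8])[C:9](=[O:10])[CH:4]=C[CH:12]=[CH:11]1` C6 holds four carbon substituents, and the allyl chain is attached through C5. The drawn structures show the accompanying changes. C9-O10 rises to a double bond, giving a ketone. C8-C3 rises to a double bond, while C3-C5 drops to a single bond. The benzene ring of the reactant has become a cyclohexadienone.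

At the saddle point six of the labelled atoms, C6, C9, O10, C8, C3 and C5, make up a ring, and its shape is a boat. The bond changes reach beyond that ring into the carbocycle, at C4, C11 and C12.

What this case can show is limited and worth stating. The saddle point and the minima on both sides were optimised at B3LYP-D3(BJ)/def2-SVP only, and every other level enters as a single point on those structures. How high is the barrier at the level of the geometry, and what does each of the other levels make of it?

For all that comes next, energies are given in electronic energy at B3LYP-D3(BJ)/def2-SVP in the gas phase, unless something else is named, and a barrier is counted from the reactant at its lowest located minimum. The optimisation level itself yields a barrier of 38.0 kcal/mol in electronic energy above the reactant at its lowest located minimum at B3LYP-D3(BJ)/def2-SVP in the gas phase, and alongside it stands a reaction energy in electronic energy between the separate, relaxed molecules of the two sides at B3LYP-D3(BJ)/def2-SVP in the gas phase that comes to 11.0 kcal/mol.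

The next level to consider returns a barrier of 46.8 kcal/mol in electronic energy above the reactant at its lowest located minimum at M06-2X/def2-TZVP//B3LYP-D3(BJ)/def2-SVP in the gas phase. Set against the starting value, going from B3LYP-D3(BJ)/def2-SVP to M06-2X/def2-TZVP//B3LYP-D3(BJ)/def2-SVP, in electronic energy in the gas phase, raises the barrier, counted from the reactant at its lowest located minimum, by 8.8 kcal/mol. For the two sides of the reaction this level has a reaction energy in electronic energy between the separate, relaxed molecules of the two sides at M06-2X/def2-TZVP//B3LYP-D3(BJ)/def2-SVP in the gas phase that comes to 12.6 kcal/mol.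

Two further levels remain, distinguished by their basis sets. One of them affords a barrier of 42.8 kcal/mol in electronic energy above the reactant at its lowest located minimum at ωB97X-D/6-311+G(d,p)//B3LYP-D3(BJ)/def2-SVP in the gas phase, with a reaction energy in electronic energy between the separate, relaxed molecules of the two sides at ωB97X-D/6-311+G(d,p)//B3LYP-D3(BJ)/def2-SVP in the gas phase that comes to 7.3 kcal/mol. As for the difference, going from B3LYP-D3(BJ)/def2-SVP to ωB97X-D/6-311+G(d,p)//B3LYP-D3(BJ)/def2-SVP, in electronic energy in the gas phase, raises the barrier, counted from the reactant at its lowest located minimum, by 4.8 kcal/mol.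

The remaining single point comes to a barrier of 44.6 kcal/mol in electronic energy above the reactant at its lowest located minimum at ωB97X-D/def2-TZVP//B3LYP-D3(BJ)/def2-SVP in the gas phase. Its companion value is a reaction energy in electronic energy between the separate, relaxed molecules of the two sides at ωB97X-D/def2-TZVP//B3LYP-D3(BJ)/def2-SVP in the gas phase that comes to 9.3 kcal/mol. Here, going from B3LYP-D3(BJ)/def2-SVP to ωB97X-D/def2-TZVP//B3LYP-D3(BJ)/def2-SVP, in electronic energy in the gas phase, raises the barrier, counted from the reactant at its lowest located minimum, by 6.6 kcal/mol.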